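Which hydrogen has to change partners in this step, and what does that cost? Here is the reaction as drawn: `c1(ccc2c(=O)c(C(=O)O)cn(-c3c(F)cccc3F)c2c1)N1CCN([C:4](=[O:5])[O:2][C:7]([CH3:1])(C)C)CC1>>[CH2:1]=[C:7](C)C.c1c(c(-n2c3c(c(c(c2)C(=O)O)=O)ccc(N2CCN(CC2)[C:4]([OH:5])=[O:2])c3)c(F)cc1)F`. The drawing shows a loss of isobutene from a tert-butyl carbamate.

Look at the left side. C7 carries three methyl carbons, one of them C1, and C7 is bonded to O2. O2 is bonded to C4, and C4 carries O5 by a double bond and also a ring nitrogen. Now look at the right side. The former H1 is bonded to O5, and C7 and C1 belong to isobutene, which has split off from the carbamic acid.

What must change? One bond forms, O5-H1. Two bonds break, C7-O2 and C1-H1. The answer to our opening question is H1: you see it on C1 at the left and on O5 at the right. In the drawing, C4-O5 becomes single, O2-C4 rises to a double bond, and C7-C1 turns into a double bond.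

How long are the bonds at stake? The optimised left side has C7-O2 at 1.47 Å at the path's start and C1-H1 at 1.09 Å at the reactant end. The optimised right side has O5-H1 of length 0.98 Å at the product end. And between the two sides? The saddle point shows O5-H1 measuring 1.42 Å and C7-O2 at 2.21 Å and C1-H1 at 1.24 Å at the saddle.

What bond orders go with those lengths? GFN2-xTB supplied the bond orders, of Wiberg's kind. Around H1 you find O5-H1 with a bond order of 0.27 at the saddle and C1-H1 with a bond order of 0.56. Around C7 you find C7-O2 with a bond order of 0.19 and C7-C1 with a bond order of 1.35. Around C4 you find C4-O5 with a bond order of 1.35 and O2-C4 with a bond order of 1.44.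

Now the cost. A neural network potential named OrbMol v2 provided both energies and geometries. The potential was fitted to ωB97M-V/def2-TZVPD. Every electronic energy carries a correction from a small network trained on like steps at the potential's target DFT level. Values are gas-phase free energy (low modes after Grimme, at 298 K and 1 atm), measured from the minimum on the reactant side. How high is the step? The calculation returns a barrier of 34.8 kcal/mol. And the products? For them you have a reaction energy that comes to 6.2 kcal/mol from start to end of the path, with the products together as one complex. The barrier is that of a single starting conformer. The correction enters the electronic energy only, and the thermal terms are the potential's own.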